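Student: This nitrone and this carbonyl compound give a ring; how does the path between them run?

Tutor: Let us begin with the drawing, and take it slowly: `C/[CH:1]=[N+:9](/C)[O-:5].[CH2:7]=[O:6]>>C[C@H:1]1[N:9](C)[O:5][CH2:7][O:6]1`. On the left stand two molecules. C1 carries a methyl group and one hydrogen, and a double bond joins it to N9. N9 carries a second methyl group and also O5; the drawing puts a formal plus charge on N9 and a formal minus charge on O5. In the partner, C7 is a methylene end, and a double bond joins it to O6. The step drawn here, read from left to right, is a 1,3-dipolar cycloaddition of a nitrone to a carbonyl group.

Now read across the arrow. Two bonds form: C1-O6 and O5-C7. C1-N9 drops to a single bond, and so does O6-C7. N9 keeps its methyl group and O5, and the formal charges are gone on the right. The right side holds a five-membered ring of two carbons, two oxygens and one nitrogen. C1 still bears its methyl group and its hydrogen, and it now sits between N9 and O6. C7 sits between O5 and O6.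

That leaves the path itself to follow, from the two partners on the left to the ring on the right. For the numbers, what follows is electronic energy at B3LYP-D3(BJ)/def2-SVP in the gas phase wherever nothing else is named, with each barrier counted from the complex of the two partners. The charges are IAO charges and the bond orders are of Wiberg's kind, in the IAO basis. The path has a single stage.

Keep your eye on the pairs C1 and O6, O5 and C7. 2% into the stretch of the path in which the bonds change, the electronic energy at B3LYP-D3(BJ)/def2-SVP in the gas phase stands at 2.0 kcal/mol above the complex of the two partners; C1-O6 is 2.57 Å long (bond order 0.05), O5-C7 is 2.28 Å long (0.15).

Now to the top of the climb. Where does the transition state lie? The transition state comes at 55% of the stretch of the path in which the bonds change. And how far have the new bonds come at that point? The two forming bonds have made 44% of their change in bond order at the transition state, on average: by that measure (under 40% early, over 60% late) it is central; where it lies on the way, in per cent of the stretch, is another measure. How high is the barrier? For this step the calculation finds an 11.9 kcal/mol barrier in electronic energy above the complex of the two partners at B3LYP-D3(BJ)/def2-SVP in the gas phase. Beside it stands an 11.1 kcal/mol barrier in electronic energy above the complex of the two partners at ωB97M-V/def2-TZVP//B3LYP-D3(BJ)/def2-SVP in the gas phase.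

Return now to C1-O6 and O5-C7. 99% into the stretch of the path in which the bonds change, the electronic energy at B3LYP-D3(BJ)/def2-SVP in the gas phase stands at 8.9 kcal/mol below the complex of the two partners; C1-O6 is 1.50 Å long (bond order 0.86), O5-C7 is 1.47 Å long (0.91). At 99% of that stretch the path is not yet at its end: the energy there lies 2.1 kcal/mol above the minimum at the product end of the path. In the calculation the step has a reaction energy in electronic energy between the minima at the two ends of the path at B3LYP-D3(BJ)/def2-SVP in the gas phase that comes to -11.0 kcal/mol.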